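`[H]/N=[C:5]1/[C:8]2(C)C[CH:7]2[C:4]1(C)C`

The forecaster thought first of a four-membered ring that would come apart across two opposite bonds. The forecaster reasoned that such a ring opening should be an uneven affair with some radical character. It reasoned that C4-C5 should go first, since its cleavage would leave one radical centre on a carbon bearing two methyl groups and the other next to the imine nitrogen. The forecaster expected C8-C7 to come apart afterwards and to be only slightly stretched at the saddle point, while C4-C5 should be stretched beyond bonding distance. The forecaster expected stabilised radical centres and the release of ring tension to keep the barrier moderate for a step of this kind. The forecaster concluded that the transition state should be early.

Now the structures themselves. The reactant is `[H]/N=[C:5]1/[C:8]2(C)C[CH:7]2[C:4]1(C)C`, and the product is `C[C:8](C[CH:7]=[C:4](C)C)=[C:5]=N`. In the reactant, C5, C8, C7 and C4 make up a ring of four atoms. C5 carries the imine nitrogen, C4 carries two methyl groups, C8 carries one methyl group, and a methylene group bridges C8 and C7 to give a fused three-membered ring. Between reactant and product C8-C7 breaks and C4-C5 breaks. C8-C5 rises to a double bond, and C4-C7 rises to a double bond. The methylene group stays bonded to C8 and to C7, so the product is one open chain. The four reacting atoms form the ring of the transition state.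

The geometry comes next, and for the two breaking bonds the calculation gives 2.16 Å for C8-C7 and 1.86 Å for C4-C5 at the transition state. A word on the electronic measures used below: the bond orders are of Wiberg's kind, in the IAO basis and the charges are IAO charges, at B3LYP-D3(BJ)/def2-SVP on the data set's geometries. By that measure the calculation gives C8-C7 with a bond order of 0.26 at the transition state and C4-C5 with a bond order of 0.54. The two bonds that gain double-bond character in the drawings appear as C8-C5 with a bond order of 1.45 and C4-C7 with a bond order of 1.30. On how far each breaking bond has come: C8-C7 has made 65% of its change in bond order, and C4-C5 has made 42% of its change in bond order. Side by side in that one picture, at the transition state, C4-C5 is less advanced than C8-C7. The forecaster's guess that C4-C5 would go first does not hold. Over both, the two breaking bonds have made 54% of their change in bond order on average at the transition state. The charges on the ring atoms come out as C5 with a charge of 0.15 e and C7 with a charge of -0.08 e.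

What remains is the height of the hill. For the energies, what follows is electronic energy at B3LYP-D3/TZVP in the gas phase wherever nothing else is named, with each barrier counted from the reactant as the data set optimised it on its own. The saddle point and the energies, at B3LYP-D3/TZVP, come from the RGD1 data set, which assigned the saddle point to this reaction with a trained classifier and reports no path followed from it at a DFT level; ours, on the data set's geometries, are the bond orders and charges, at B3LYP-D3(BJ)/def2-SVP. The data set lists this step in the opposite direction: the side told here as the reactant is the one that it lists as the product, and the barrier told here is counted from the data set's own energies of the saddle point and of that side. For the ring opening the calculation gives a 31.1 kcal/mol barrier in electronic energy at B3LYP-D3/TZVP in the gas phase (above the reactant as the data set optimised it on its own). Between the two sides it gives a -6.1 kcal/mol reaction energy in electronic energy at B3LYP-D3/TZVP in the gas phase (between the molecules of the two sides, each as the data set optimised it on its own). For the way back, closing the chain to the bicycle, it gives a reverse barrier in electronic energy at B3LYP-D3/TZVP in the gas phase (above the product as the data set optimised it on its own) that comes to 37.2 kcal/mol.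

The verdicts can now be taken item by item. On the barrier: the blind forecast of 30.0 kcal/mol for the barrier in electronic energy at B3LYP-D3/TZVP in the gas phase (above the reactant as the data set optimised it on its own) lies 1.1 kcal/mol under the calculated value and counts as a hit. On the bond shared by the two rings: the blind forecast of 1.75 Å for C8-C7 at the transition state is 0.41 Å shorter than the calculated value. On the bond between the dimethyl carbon and the imine carbon: the forecast of 2.15 Å for C4-C5 is 0.29 Å longer than the calculated value. On the position of the saddle point: the blind forecast that the transition state would be early does not hold: the transition state is central.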